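One bridgehead carbon of the reactant carries a dioxolanyl group through its acetal carbon, the other carries one hydrogen, and the alkene carbon next to that second bridgehead carries a methoxy group: `COC1=[CH:1][C@@:2]2(C3OCCO3)[N:10]=[N:6][C@@H:9]1[N:3]=[N:8]2>>COc1[cH:9][n:6][n:10][c:2](C2OCCO2)[cH:1]1.[N:8]#[N:3]`. The step drawn here, read from left to right, is a retro-Diels-Alder loss of dinitrogen from the bicyclic adduct of an azine and an alkyne. On the left stands one molecule, whose bridgeheads are C2 and C9. Three bridges of two atoms each link them: the N10-N6 double bond, the N3-N8 double bond, and a carbon-carbon double bond between C1 and the methoxy-bearing carbon. C2 is bonded to C1, N8, N10 and the acetal carbon, which itself holds the two oxygens of the dioxolane ring. C9 is bonded to N3, N6, the methoxy-bearing carbon and its hydrogen. On the right stand two molecules. One is dinitrogen, made up of N3 and N8. The other is a six-membered ring of four carbons and two adjacent nitrogens. C9-N3 breaks and N8-C2 breaks, and these two bonds are what tie the N3-N8 bridge to the bridgeheads. No pair of atoms is newly bonded on the product side. The double bond between N3 and N8 appears there as the triple bond of dinitrogen. The ring runs C2, N10, N6, C9, the methoxy-bearing carbon, C1. Written with localised bonds, C9-N6 rises to a double bond, C2-N10 rises to a double bond, and N10-N6 drops to a single bond. C2-C1, drawn single in the reactant, gains double-bond character as a ring bond. In the product, C1 stands between the carbon with the dioxolanyl group and the carbon with the methoxy group. The energies are electronic, in the gas phase; each reaction energy is taken between the separate, relaxed molecules of the two sides; the two levels differ in how the energy is computed, not in the structures: the geometries are those of B3LYP-D3(BJ)/def2-SVP. From M06-2X/def2-TZVP to ωB97M-V/def2-TZVP this step's reaction energy goes from -65.0 kcal/mol to -62.6 kcal/mol; that is a shift of +2.4 kcal/mol. Among the 54 steps counted for this class, the median shift is +2.0 kcal/mol and eight of ten fall between +1.7 kcal/mol and +2.2 kcal/mol; this step, one of those counted, lies over that span. For a further step in this class, add 2.0 kcal/mol to the value at M06-2X/def2-TZVP, and the result estimates that step's reaction energy at ωB97M-V/def2-TZVP, give or take 0.3 kcal/mol, as far as that span reaches from the median; it is the shift's spread that the margin measures: how near either level comes to the true value is another matter. For this step the rule yields -65.0 kcal/mol plus 2.0 kcal/mol, that is -63.0 kcal/mol; at ωB97M-V/def2-TZVP the calculation gives -62.6 kcal/mol, a gap of 0.4 kcal/mol, outside the margin; taken over unchanged, the value at M06-2X/def2-TZVP would lie 2.4 kcal/mol from the one at ωB97M-V/def2-TZVP.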